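Two terminal alkynes meet the same aryl azide, `[N-]=[N+]=Nc1ccc(F)cc1`: `C#Cc1ccco1` in the 2-furyl member and `C#Cc1ccoc1` in the 3-furyl member. With labels, the two reactions are `Fc1ccc([N:3]=[N+:9]=[N-:5])cc1.c1coc([C:7]#[CH:6])c1>>Fc1ccc(-[n:3]2[n:9][n:5][c:7](-c3ccco3)[cH:6]2)cc1` and `Fc1ccc([N:3]=[N+:9]=[N-:5])cc1.c1cc([C:7]#[CH:6])co1>>Fc1ccc(-[n:3]2[n:9][n:5][c:7](-c3ccoc3)[cH:6]2)cc1`. On the azide, the fluorophenyl ring sits on N3, and N9 stands between N3 and N5 and forms no new bond. On the alkyne, C6 carries only hydrogen, and C7 carries the furan ring. In both members N3-C6 and N5-C7 form, and these two new bonds close one ring. The change therefore sits directly on C7, an atom that gains a bond. Its content lies one step further off: the ring carbon bound to C7 is next to the ring oxygen in the 2-furyl member and one atom removed from that oxygen in the 3-furyl member.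

The forecaster reasoned that the ring oxygen of the 2-furyl group would push density through the alkyne onto C6. It reasoned that a 3-furyl group would be a much weaker donor, closer to a plain aryl ring. The forecaster assumed that the azide would act as the electrophile. A richer alkyne should then react somewhat more readily. The forecaster expected the 2-furyl member to have the lower barrier. The forecaster also guessed a figure for the gap between the two barriers.

The setting, unless another is named: electronic energy, ωB97M-V/def2-TZVP//B3LYP-D3(BJ)/def2-SVP, the gas phase, with a barrier measured from the separated molecules. The blind forecast that the 2-furyl member would have the lower barrier holds: the barrier in electronic energy above the separated molecules at ωB97M-V/def2-TZVP//B3LYP-D3(BJ)/def2-SVP in the gas phase for the 3-furyl member, 19.9 kcal/mol, is higher than that for the 2-furyl member, 18.7 kcal/mol. In the calculation, the barrier in electronic energy above the separated molecules at ωB97M-V/def2-TZVP//B3LYP-D3(BJ)/def2-SVP in the gas phase of the 2-furyl member lies 1.2 kcal/mol below that of the 3-furyl member. As for the size of the gap, the blind forecast of 1.2 kcal/mol for the gap by which the 2-furyl member would lie below the other, both barriers taken in electronic energy above the separated molecules at ωB97M-V/def2-TZVP//B3LYP-D3(BJ)/def2-SVP in the gas phase, came out exactly right, which counts as a hit.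

What does each transition state look like? By bond order is meant the Wiberg bond order in the IAO basis, by charge the IAO charge, at B3LYP-D3(BJ)/def2-SVP. Two bonds are at issue: N5-C7 at the carbon that bears the ring, and N3-C6 at the terminal carbon. N5-C7 at the transition state of the 2-furyl member, 2.22 Å, is longer than N3-C6, 2.18 Å, and N3-C6 and N5-C7 are about equally far along at the transition state of the 2-furyl member. N3-C6 at the transition state of the 3-furyl member, 2.19 Å, and N5-C7, 2.20 Å, are about the same, and N5-C7 and N3-C6 are about equally far along at the transition state of the 3-furyl member. Set side by side, the two members are about the same in the N3-C6 distance, the N5-C7 distance, the charge on N3, the charge on N5, the charge on C6 and the charge on C7, all at the transition state. On the position along the path, the transition state is early in both members. At the far end of the step, the reaction energy in electronic energy between the separate, relaxed molecules of the two sides at ωB97M-V/def2-TZVP//B3LYP-D3(BJ)/def2-SVP in the gas phase for the 2-furyl member, -73.9 kcal/mol, is lower than that for the 3-furyl member, -72.1 kcal/mol. Finally, the barrier in electronic energy above the separated molecules at B3LYP-D3(BJ)/def2-SVP in the gas phase for the 3-furyl member, 14.1 kcal/mol, and that for the 2-furyl member, 13.2 kcal/mol, are about the same.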